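Student: When somebody quotes the barrier for this cycloaddition, which number do they mean?

Let us begin with the two molecules as drawn. In `O=[C:9]=[CH:6]F` the carbon C9 carries the oxygen through a double bond and is joined to C6 through another double bond. C6 bears a fluorine and a hydrogen. The partner `C1C[CH:5]=[CH:7]1` is a ring of four carbons. C5 and C7 share its double bond, and each of them is flanked by a methylene group.

Now to the product, `O=[C:9]1[C@@H:6](F)[C@H:5]2CC[C@@H:7]12`. The bond C6-C5 forms and the bond C9-C7 forms. C6-C9 drops to a single bond, and C7-C5 drops to a single bond as well. The product therefore holds two rings of four atoms that share one edge. The carbonyl oxygen stays on C9 and the fluorine stays on C6.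

How high is the saddle point between these two sides, and counted from where? Before any energy is named, a convention is needed: the level is ωB97M-V/def2-TZVP//B3LYP-D3(BJ)/def2-SVP in the gas phase and the energies are given in electronic energy, unless something else is named; a barrier is counted from the separated molecules.

Under this convention the calculation gives a barrier in electronic energy above the separated molecules at ωB97M-V/def2-TZVP//B3LYP-D3(BJ)/def2-SVP in the gas phase that comes to 6.6 kcal/mol.

Which other starting point is there for two molecules that meet on their way to the saddle point? For the same saddle point one then finds a barrier in electronic energy above the complex of the two partners at ωB97M-V/def2-TZVP//B3LYP-D3(BJ)/def2-SVP in the gas phase that comes to 10.7 kcal/mol. How wide is the gap between the two starting points when the geometry's own method is asked? There, counted from the complex of the two partners the barrier in electronic energy at B3LYP-D3(BJ)/def2-SVP in the gas phase is 5.6 kcal/mol higher than counted from the separated molecules. One caution: in a basis of this size each partner borrows the other's basis functions once the two are close, which lowers the complex and the transition state by a few kcal/mol against the separated molecules (basis-set superposition).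

What do other levels make of the same geometries? Side by side, the barrier in electronic energy above the separated molecules in the gas phase, always with the saddle point and the minima on both sides as optimised at B3LYP-D3(BJ)/def2-SVP, comes to 2.4 kcal/mol at B3LYP-D3(BJ)/def2-SVP, 6.4 kcal/mol at B3LYP/6-31G(d), 0.6 kcal/mol at PBE0-D3(BJ)/def2-TZVP, 7.2 kcal/mol at ωB97X-D/def2-TZVP and 6.6 kcal/mol at ωB97M-V/def2-TZVP. Each can also be read as a shift against the level of the geometry. To take them in turn, set against B3LYP-D3(BJ)/def2-SVP, B3LYP/6-31G(d)//B3LYP-D3(BJ)/def2-SVP raises the barrier, counted from the separated molecules, by 3.9 kcal/mol, both in electronic energy in the gas phase. In the next case, set against B3LYP-D3(BJ)/def2-SVP, PBE0-D3(BJ)/def2-TZVP//B3LYP-D3(BJ)/def2-SVP lowers the barrier, counted from the separated molecules, by 1.8 kcal/mol, both in electronic energy in the gas phase. For the third, set against B3LYP-D3(BJ)/def2-SVP, ωB97X-D/def2-TZVP//B3LYP-D3(BJ)/def2-SVP raises the barrier, counted from the separated molecules, by 4.8 kcal/mol, both in electronic energy in the gas phase.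

What does a surrounding medium do to the number? Two solvents were each treated with two continuum models, which makes four shifts to go through. To start, going from the gas phase to a conductor-like polarizable continuum model of toluene at B3LYP-D3(BJ)/def2-SVP, in electronic energy, lowers the barrier, counted from the separated molecules, by 1.7 kcal/mol. Next, going from the gas phase to the SMD (solvation model based on density) continuum model of toluene at B3LYP-D3(BJ)/def2-SVP, in electronic energy, lowers the barrier, counted from the separated molecules, by 1.4 kcal/mol. Turning to the other solvent, going from the gas phase to a conductor-like polarizable continuum model of acetonitrile at B3LYP-D3(BJ)/def2-SVP, in electronic energy, lowers the barrier, counted from the separated molecules, by 3.4 kcal/mol. Finally, going from the gas phase to the SMD (solvation model based on density) continuum model of acetonitrile at B3LYP-D3(BJ)/def2-SVP, in electronic energy, lowers the barrier, counted from the separated molecules, by 3.5 kcal/mol.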